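`C[CH:5](O)[CH:4](O)[CH:3](N)[O:1]O`

How far, and which way, is the barrier of this step corrected, and what margin do I keep on a further step like it?

Start with the ring of four reacting atoms at the saddle point, C3, C5, C4 and O1, in this reaction: `C[CH:5](O)[CH:4](O)[CH:3](N)[O:1]O>>C[CH:5](O)[CH:3](N)[CH:4](O)[O:1]O`. A carbon-carbon bond forms, a carbon-oxygen bond forms, a carbon-carbon bond breaks and a carbon-oxygen bond breaks: this step and the other members of its class, steps that start from one molecule, taken from two public data sets and computed anew, share this pattern of bonds. For the class it counts which bonds change and which of them share an atom, nothing else in the molecule; no member has more than 10 non-hydrogen atoms.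

Look at your reactant piece by piece. It is an open chain of four carbons, with no ring and no formal charge. The chain opens with a methyl group on C5, and C5 also carries a hydroxyl group and a hydrogen. C4 is the next carbon, bonded to C5 and C3, and it carries a hydroxyl group and a hydrogen. C3 closes the chain and carries an amino group, a hydrogen and a hydroperoxy group, attached through O1. The second oxygen of that group bears a hydrogen.

Now the changes. C5 and O1 trade places: C4-C5 breaks and C3-C5 forms, and C3-O1 breaks and C4-O1 forms. The product, `C[CH:5](O)[CH:3](N)[CH:4](O)[O:1]O`, is an open chain with C3 now bonded to C5, which places the carbon with the amino group inside the chain. C4, now bonded to O1, is the chain end and bears the hydroxyl group and the hydroperoxy group on one carbon.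

Measured from the minimum at the reactant end of the path, the two barriers share one level, B3LYP-D3(BJ)/def2-SVP, which also gave geometries and harmonic frequencies; the gas counts as ideal, 1 atm, 298.15 K; in this class one molecule passes through the saddle point. The Gibbs free energy of activation is the electronic barrier plus the changes in zero-point energy and thermal enthalpy, plus the entropy term, which is minus the temperature times the change in entropy. This step has an electronic barrier of 77.4 kcal/mol; in free energy it stands at 71.9 kcal/mol: a correction of -5.5 kcal/mol. 92 steps of the class are counted: their median correction is -4.9 kcal/mol, and four of five run from -6.5 kcal/mol to -2.4 kcal/mol; this step's correction lies inside that range. With only the electronic barrier of a further step in hand: take off 4.9 kcal/mol, keep 2.5 kcal/mol as margin; at least four of five counted steps lay inside. The rule's answer for this step is 72.5 kcal/mol, the calculated barrier 71.9 kcal/mol; they part by 0.6 kcal/mol: inside the margin.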